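What sits at the reacting atoms? The step is drawn as `CC[S:8]([CH2:4][CH3:2])=[N:7]C(=O)COC(C)=O>>[CH2:2]=[CH2:4].CC[S:8][NH:7]C(=O)COC(C)=O`. In the reactant `CC[S:8]([CH2:4][CH3:2])=[N:7]C(=O)COC(C)=O`, sulfur S8 carries two ethyl groups and a double bond to N7. N7 carries an acyl group: a carbonyl carbon joined to a methylene group, whose oxygen bears an acetyl group. One of the two ethyl groups holds the labelled carbons: C4 is its methylene group on S8, and C2 is its methyl end, which carries H2 and two further hydrogens.

The step drawn here, read from left to right, is a syn elimination of a sulfilimine over five centres, the nitrogen taking the beta hydrogen, giving an alkene and a sulfenamide.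

Which bonds change between these atoms? One bond forms and two break. H2-C2 breaks and H2-N7 forms. C4-S8 breaks as well, and this parts the labelled ethyl group from sulfur.

What is new in the products? C2-C4 rises to a double bond, and these two carbons make up ethene, `[CH2:2]=[CH2:4]`. The other product, `CC[S:8][NH:7]C(=O)COC(C)=O`, has a single bond between sulfur and nitrogen; N7 now bears the former H2, and S8 bears one ethyl group.

In the steps of this class one molecule passes through the saddle point; either barrier is a height above the reactant at its lowest located minimum; energies, harmonic frequencies and geometries are from B3LYP-D3(BJ)/def2-SVP, gas phase. Vibrations keep half a quantum each even at absolute zero: the zero-point energy; its change on the way to the saddle point goes into the barrier. This step's barrier: 25.3 kcal/mol in electronic energy, 21.7 kcal/mol with zero-point energy; the correction is -3.6 kcal/mol. The class is counted over 95 steps: their median correction is -3.7 kcal/mol, and four in five of them fall between -3.9 kcal/mol and -3.5 kcal/mol; the step told here lies inside that range. With only the electronic barrier of a further step in hand: take off 3.7 kcal/mol, keep 0.2 kcal/mol as margin; at least four of five counted steps lay inside. Here: 25.3 kcal/mol less 3.7 kcal/mol leaves 21.6 kcal/mol, against 21.7 kcal/mol computed: 0.1 kcal/mol apart, inside the margin. On the same geometries the more reliable ωB97M-V/def2-TZVP gives this step an electronic barrier of 36.5 kcal/mol.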